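`C[Si:4][N:1]1CCOCC1.C[SiH3:5]`

Let me start with what is drawn. Si4 carries two groups and nothing else: a methyl group and the morpholine nitrogen N1. That ring has six atoms, with an oxygen opposite the nitrogen. Si5 carries a methyl group and three hydrogens, and H5 is one of those three. I write the step down: `C[Si:4][N:1]1CCOCC1.C[SiH3:5]>>C[Si@H:4]([N:1]1CCOCC1)[SiH2:5]C`. Now I read the changes. Si4-Si5 forms. Si4-H5 forms. Si5-H5 breaks. So two bonds form and one breaks, and H5 ends up on Si4.

The step drawn here, read from left to right, is an insertion of a silylene into the Si-H bond of a hydrosilane. The silylene in this step bears a group bonded through nitrogen on its silicon.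

What would one expect from these structures? The forecaster reasoned that the lone pair of N1 would donate into the empty orbital on Si4. The forecaster argued that this donation would make Si4 much less electrophilic than an unsubstituted silylene. Drawing H5 toward that orbital should then cost real energy. The forecaster expected a real barrier from that cost. The forecaster reasoned that the same donation would be largely lost in the product. That loss should leave the reaction less favourable than for a bare silylene. The forecaster expected the reaction to stay strongly favourable because two ordinary single bonds would replace one silicon-hydrogen bond and a lone pair.

Now I need an energy. Energies are given in electronic energy at ωB97M-V/def2-TZVP//B3LYP-D3(BJ)/def2-SVP in the gas phase, unless something else is named, and a barrier is counted from the separated molecules. The saddle point costs an 18.4 kcal/mol barrier in electronic energy above the separated molecules at ωB97M-V/def2-TZVP//B3LYP-D3(BJ)/def2-SVP in the gas phase. The blind forecast of 9.0 kcal/mol for the barrier in electronic energy above the separated molecules at ωB97M-V/def2-TZVP//B3LYP-D3(BJ)/def2-SVP in the gas phase lies 9.4 kcal/mol under the calculated value.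

That is one number for this saddle point, and I want the others. I keep the geometries and change only the way the energy is evaluated. With the saddle point and the minima on both sides kept as optimised at B3LYP-D3(BJ)/def2-SVP, the barrier in electronic energy above the separated molecules in the gas phase comes to 19.6 kcal/mol at B3LYP-D3(BJ)/def2-SVP, 18.7 kcal/mol at B3LYP-D3(BJ)/def2-TZVP, 21.2 kcal/mol at M06-2X/6-311+G(d,p), 18.0 kcal/mol at ωB97X-D/def2-SVP and 18.4 kcal/mol at ωB97M-V/def2-TZVP. Now I take the shifts one at a time, each against the level that made the geometries. First, going from B3LYP-D3(BJ)/def2-SVP to B3LYP-D3(BJ)/def2-TZVP//B3LYP-D3(BJ)/def2-SVP, in electronic energy in the gas phase, moves the barrier, counted from the separated molecules, by 0.9 kcal/mol, which counts as about the same. Next, going from B3LYP-D3(BJ)/def2-SVP to M06-2X/6-311+G(d,p)//B3LYP-D3(BJ)/def2-SVP, in electronic energy in the gas phase, raises the barrier, counted from the separated molecules, by 1.6 kcal/mol. Then, going from B3LYP-D3(BJ)/def2-SVP to ωB97X-D/def2-SVP//B3LYP-D3(BJ)/def2-SVP, in electronic energy in the gas phase, lowers the barrier, counted from the separated molecules, by 1.6 kcal/mol.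

The last thing to vary is the surroundings. I put a continuum around the molecules and go through the four cases. To begin, going from the gas phase to a conductor-like polarizable continuum model of acetonitrile at B3LYP-D3(BJ)/def2-SVP, in electronic energy, moves the barrier, counted from the separated molecules, by 0.6 kcal/mol, which counts as about the same. Second, going from the gas phase to the SMD (solvation model based on density) continuum model of acetonitrile at B3LYP-D3(BJ)/def2-SVP, in electronic energy, raises the barrier, counted from the separated molecules, by 1.2 kcal/mol. Third, going from the gas phase to a conductor-like polarizable continuum model of toluene at B3LYP-D3(BJ)/def2-SVP, in electronic energy, moves the barrier, counted from the separated molecules, by 0.3 kcal/mol, which counts as about the same. Fourth, going from the gas phase to the SMD (solvation model based on density) continuum model of toluene at B3LYP-D3(BJ)/def2-SVP, in electronic energy, raises the barrier, counted from the separated molecules, by 1.1 kcal/mol.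

That settles the barrier for me. I move on to where the step leads. The step has a reaction energy of -32.6 kcal/mol in electronic energy between the separate, relaxed molecules of the two sides at ωB97M-V/def2-TZVP//B3LYP-D3(BJ)/def2-SVP in the gas phase. The blind forecast of -37.0 kcal/mol for the reaction energy in electronic energy between the separate, relaxed molecules of the two sides at ωB97M-V/def2-TZVP//B3LYP-D3(BJ)/def2-SVP in the gas phase lies 4.4 kcal/mol under the calculated value. The path has a reaction energy of -29.1 kcal/mol in electronic energy between the minima at the two ends of the path at B3LYP-D3(BJ)/def2-SVP in the gas phase. It also has a reaction energy of -29.3 kcal/mol in electronic energy between the minima at the two ends of the path at ωB97M-V/def2-TZVP//B3LYP-D3(BJ)/def2-SVP in the gas phase.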